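Student: In `C/[N:9]=[N:3]/[CH:7](C)[CH3:8]>>C/[N:9]=[N+:3](\[CH3:8])[CH-:7]C`, which bonds have to be made and broken, and how far is the barrier of a step like this corrected?

Tutor: Sorted by what happens to the bonds, this step stands with steps that start from one molecule, from two public data sets, recomputed at one level, in which likewise a carbon-nitrogen bond forms and a carbon-carbon bond breaks. The class takes in which changing bonds share an atom and leaves out all else in a structure; in size the members go up to 10 non-hydrogen atoms.

The bond to be made is C8-N3 and the bond to be broken is C7-C8, both in the same step. Carbon C8 is the atom the two changing bonds share: it starts out bonded to C7 and ends up bonded to N3. The reactant is a neutral azo compound, with a nitrogen-nitrogen double bond between N3 and N9, a methyl group on N9 and an isopropyl group on N3. That isopropyl group is joined to N3 through C7, which bears one hydrogen and two methyl groups. C8 is the carbon of one of these methyl groups; the other methyl group carries no label. At the saddle point C7, C8 and N3 form a three-membered ring, and N9 lies outside it. The product is new in two respects. C8 is now a methyl group on N3, which has three neighbours, C7, C8 and N9, and a formal positive charge. C7 now bears one hydrogen, the unlabelled methyl group and a formal negative charge.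

B3LYP-D3(BJ)/def2-SVP, gas phase, for energies, geometries and harmonic frequencies alike; in this class one molecule passes through the saddle point, and both barriers count from the minimum at the reactant end of the path. A barrier with zero-point energy is the electronic barrier plus the change in the energy that vibrations retain at absolute zero. In electronic energy the barrier is 73.3 kcal/mol, with zero-point energy 70.5 kcal/mol: this step's correction comes to -2.8 kcal/mol. 250 steps counted for the class: a median correction of -2.1 kcal/mol, four in five between -3.1 kcal/mol and -1.7 kcal/mol; this step's correction lies inside that range. Taking 2.1 kcal/mol off the electronic barrier of each of these steps gave the one with zero-point energy to within 1.0 kcal/mol in at least four cases in five: the margin to keep. On this step the rule predicts 71.2 kcal/mol, the calculation finds 70.5 kcal/mol, 0.7 kcal/mol away, inside the margin.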